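`CC(=O)[C:3]#[N+:7][N-:2]C.C[C:9](C)=[S:1]`

Student: In this step, how high is the barrier, and where on the path does the transition state lie?

Tutor: Let us start with the ring of five reacting atoms, C3, N7, N2, C9 and S1, and with the whole reaction as drawn: `CC(=O)[C:3]#[N+:7][N-:2]C.C[C:9](C)=[S:1]>>CC(=O)[C:3]1=[N:7][N:2](C)[C:9](C)(C)[S:1]1`. The step drawn here, read from left to right, is a 1,3-dipolar cycloaddition of a nitrile imine to a thiocarbonyl group. Read the left-hand partner atom by atom, `C[N-:2][N+:7]#[C:3]C(C)=O`. C3 carries the acetyl group and is joined to N7 by a triple bond; N7 is joined to N2 by a single bond; N2 carries a methyl group. The formal charges sit next to each other, plus on N7 and minus on N2. The other partner, `C[C:9](C)=[S:1]`, has C9 with two methyl groups, joined to S1 by a double bond.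

Now the product, `CC(=O)[C:3]1=[N:7][N:2](C)[C:9](C)(C)[S:1]1`. Walk round its ring: C3 is joined to N7 by a double bond, N7 to N2, N2 to C9, C9 to S1, and S1 back to C3. The acetyl group has stayed on C3, the methyl group on N2, and both methyl groups on C9. This product carries no formal charges. Comparing the two sides, two bonds form, C3-S1 and N2-C9. C3-N7 goes from a triple bond to a double bond as drawn, and S1-C9 drops to a single bond. C3 and N2 are the two ends of the three-atom chain of the left-hand partner, and C9 and S1 are the two ends of the double bond of the other, so each end meets one end of the other partner.

What the structures leave open is the height of the climb and the place of the transition state on the path. For the walk along the path, barriers are counted from the complex of the two partners; unless something else is named they are given in electronic energy, in the gas phase, at B3LYP-D3(BJ)/def2-SVP. The bond orders are of Wiberg's kind, in the IAO basis and the charges are IAO charges.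

Look at the pairs C3 with S1 and N2 with C9, where the two new bonds are to close: at 24% of the stretch of the path in which the bonds change the electronic energy at B3LYP-D3(BJ)/def2-SVP in the gas phase is 3.1 kcal/mol above the complex of the two partners, with C3-S1 at 2.69 Å (bond order 0.14), N2-C9 at 2.58 Å (0.13).

Where does the transition state lie? The transition state comes at 31% of the stretch of the path in which the bonds change.

And how high does it stand? The calculation gives a 3.2 kcal/mol barrier in electronic energy above the complex of the two partners at B3LYP-D3(BJ)/def2-SVP in the gas phase. Beside that stands a 4.7 kcal/mol barrier in electronic energy above the complex of the two partners at ωB97M-V/def2-TZVP//B3LYP-D3(BJ)/def2-SVP in the gas phase.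

How far have the bond changes come there? Judged by how far the bond changes have come at the transition state, 17% on average (under 40% early, over 60% late), the transition state is early; the per cent of the stretch says where it lies on the way, which is another measure. Along the path the bonds change in one stage.

Now read C3-S1 and N2-C9 again: at 97% of the stretch of the path in which the bonds change the electronic energy at B3LYP-D3(BJ)/def2-SVP in the gas phase is 37.1 kcal/mol below the complex of the two partners, with C3-S1 at 1.92 Å (bond order 0.94), N2-C9 at 1.61 Å (0.88). At 97% of that stretch the path is not yet at its end: the energy there lies 13.6 kcal/mol above the minimum at the product end of the path. The step has a -50.7 kcal/mol reaction energy in electronic energy between the minima at the two ends of the path at B3LYP-D3(BJ)/def2-SVP in the gas phase.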